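Take the step `COC[C:1]1([C:6](=[O:5])[N-:8][Cl:2])CCC1>>COC[C:1]1([N:8]=[C:6]=[O:5])CCC1.[Cl-:2]` and read the bonds off it: C1-N8 has to form, while C1-C6 and N8-Cl2 have to break. The step drawn here, read from left to right, is a Hofmann rearrangement of an N-haloamide anion to an isocyanate and a halide ion. What stands around these atoms? The molecule carries a four-membered carbon ring. C1 is one of its atoms, and it also bears a methoxymethyl group and C6, the carbonyl carbon. C6 is double-bonded to O5 and single-bonded to N8, and N8 has the formal negative charge and holds Cl2. On the right-hand side, C1 is bonded to N8, C6-N8 rises to a double bond, and the chlorine is a free chloride ion. So C1 changes partner, from C6 to N8, and Cl2 departs from N8.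

Now you have questions to put. Do you pass through an intermediate on the way? The path has a single stage, and its saddle point has a single imaginary frequency of 445i cm-1. What do the bonds look like there? You start from C1-C6 measuring 1.54 Å at the reactant end of the path and N8-Cl2 measuring 1.81 Å. The optimised saddle point has 2.13 Å for C1-N8 and 1.75 Å for C1-C6 and 2.41 Å for N8-Cl2 at the transition state. The new bond ends as C1-N8 measuring 1.44 Å at the product end of the path.

How far has each bond come? By bond order is meant the Wiberg bond order in the IAO basis, by charge the IAO charge, at B3LYP-D3(BJ)/ma-def2-SVP (with p functions on hydrogen). N8-Cl2 has covered 64% of the way to its product bond order at the transition state, and C1-C6 has covered 39% of the way to its product bond order. C1-N8 has covered 23% of the way to its product bond order. Which of N8-Cl2 and C1-N8 moves on the path before the other? Along the path C1-N8 lags behind N8-Cl2. What about the two bonds at C6? The calculation has C6-N8 with a bond order of 1.75 at the transition state and C6-O5 with a bond order of 1.58. And where does this place the saddle point between the two ends? The three forming and breaking bonds have made 42% of their change in bond order on average, and the transition state is central.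

Which atom takes up the negative charge? The count begins with -0.14 e on Cl2 at the reactant end of the path and -0.53 e on N8. Next come -0.70 e on Cl2 at the transition state and -0.34 e on N8.

Now, how high is the climb? Unless something else is named, an energy here is an electronic energy at ωB97M-V/def2-TZVP on geometries from B3LYP-D3(BJ)/ma-def2-SVP (with p functions on hydrogen) in a conductor-like polarizable continuum model of water and a barrier is counted from the reactant at its lowest located minimum; the geometries were optimised in that medium too. The calculation gives a barrier that comes to 21.9 kcal/mol in electronic energy above the reactant at its lowest located minimum at ωB97M-V/def2-TZVP//B3LYP-D3(BJ)/ma-def2-SVP (with p functions on hydrogen) in a conductor-like polarizable continuum model of water. And where does the step end, once the isocyanate and the chloride ion are apart? It ends at a reaction energy of -39.9 kcal/mol in electronic energy between the separate, relaxed molecules of the two sides at ωB97M-V/def2-TZVP//B3LYP-D3(BJ)/ma-def2-SVP (with p functions on hydrogen) in a conductor-like polarizable continuum model of water.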